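`N/[CH:8]=[C:1](\N)[NH:5][N:3]=O`

Two bonds form in this step, N5-C8 and C1-N3, and N5-N3 breaks, while C1-C8 drops to a single bond. N3 with its oxygen moves from N5 over to C1, and N5 closes onto C8. The product holds a three-membered ring of C1, C8 and N5.

The amino member starts from `N/[CH:8]=[C:1](\N)[NH:5][N:3]=O` and the methyl member from `C/[C:1](=[CH:8]\N)[NH:5][N:3]=O`. Both carry an amino group on C8. They differ in the group on C1 alone: an amino group in one, a methyl group in the other. That group stands directly on an atom of the reacting set, the carbon where C1-N3 forms, and it is a neighbour of N5 and C8. What does this one exchange do to the barrier? Does it reach the bond at C1 alone, or the bonds at N5 as well?

Energies are given in electronic energy at ωB97M-V/def2-TZVP//B3LYP-D3(BJ)/def2-SVP in the gas phase, unless something else is named, and a barrier is counted from the minimum at the reactant end of the path. In the calculation, from the methyl member to the amino member the barrier in electronic energy above the minimum at the reactant end of the path at ωB97M-V/def2-TZVP//B3LYP-D3(BJ)/def2-SVP in the gas phase goes down by 7.7 kcal/mol, from 61.4 kcal/mol to 53.7 kcal/mol.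

What do the two transition states look like? The bond orders are of Wiberg's kind, in the IAO basis and the charges are IAO charges, at B3LYP-D3(BJ)/def2-SVP. The group stands on C1. The next bond to ask about is C1-N3. How far has it come? In the calculation, the share of its change in bond order that C1-N3 has made at the transition state of the methyl member, 68%, is smaller than that at the transition state of the amino member, 75%.

That leaves N5-C8 and N5-N3. The two members are about the same in the share of its change in bond order that N5-C8 has made, the share of its change in bond order that N5-N3 has made and the charge on C8, all at the transition state.

How do the bonds stand against each other inside each member? At the transition state of the methyl member, C1-N3 and N5-N3 are about equally far along, and N5-N3 is further along than N5-C8 at the transition state of the methyl member. At the transition state of the methyl member, C1-N3 is further along than N5-C8. C1-N3 is further along than N5-C8 at the transition state of the amino member, and at the transition state of the amino member, N5-N3 is further along than N5-C8.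

What charge sits on the atoms between which N3 travels? The charge on C1 at the transition state of the methyl member, 0.16 e, is more negative than that at the transition state of the amino member, 0.26 e, and the charge on N5 at the transition state of the amino member, -0.58 e, is more negative than that at the transition state of the methyl member, -0.55 e. For N3 itself, the calculation has a charge of 0.04 e on N3 at the transition state of the methyl member and a charge of 0.02 e on N3 at the transition state of the amino member.

Where on the path do the saddle points stand, and where does the step end? The transition state is central in both members. At the product end, the reaction energy in electronic energy between the minima at the two ends of the path at ωB97M-V/def2-TZVP//B3LYP-D3(BJ)/def2-SVP in the gas phase for the methyl member, 11.9 kcal/mol, and that for the amino member, 12.8 kcal/mol, are about the same.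

A second pair of barriers comes from the geometry optimisation itself. The methyl member has a barrier of 60.2 kcal/mol in electronic energy above the minimum at the reactant end of the path at B3LYP-D3(BJ)/def2-SVP in the gas phase for the methyl member. The amino member has a barrier of 51.8 kcal/mol in electronic energy above the minimum at the reactant end of the path at B3LYP-D3(BJ)/def2-SVP in the gas phase for the amino member.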